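How much can a group change a ring-forming step when it sits on neither of the atoms that react? I start from the drawing, the pentafluorophenyl member: `C[C:6](C)=[N+:7]=[N-:8].Fc1c(F)c(F)c(C[C:9]#[CH:4])c(F)c1F>>C[C:6]1(C)[N:7]=[N:8][C:9](Cc2c(F)c(F)c(F)c(F)c2F)=[CH:4]1`. One partner is `C[C:6](C)=[N+:7]=[N-:8]`, the other `[CH:4]#[C:9]Cc1c(F)c(F)c(F)c(F)c1F`. I read the new bonds off the labels. C6-C4 forms. N8-C9 forms. C6-N7 drops to a single bond, and C4-C9 drops from a triple to a double bond. The atoms C6, N7, N8, C9 and C4 end up in a five-membered ring, and this ring holds the two methyl groups on C6.

Now the one change. I keep `C[C:6](C)=[N+:7]=[N-:8]` as it is and replace the alkyne partner with `[CH:4]#[C:9]CC1OCCO1`, which gives `C[C:6]1(C)[CH:4]=[C:9](CC2OCCO2)[N:8]=[N:7]1`. The pentafluorophenyl group gives way to the 1,3-dioxolan-2-yl group. Where does it sit? C9 gains a bond. A methylene carbon hangs on C9. The varied group hangs on that methylene. That puts the change one atom beyond the neighbour of a reacting atom, and C4, C6, N7 and N8 stay as they were.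

Three questions, then. Does the barrier respond at all? Does either forming bond look different at the saddle point? Does the end of the step shift?

The barrier comes first, and for that I need energies. The level is ωB97M-V/def2-TZVP//B3LYP-D3(BJ)/def2-SVP in the gas phase, the energies are given in electronic energy and a barrier is counted from the separated molecules, unless something else is named. From the pentafluorophenyl member to the 1,3-dioxolan-2-yl member the barrier in electronic energy above the separated molecules at ωB97M-V/def2-TZVP//B3LYP-D3(BJ)/def2-SVP in the gas phase goes up by 2.0 kcal/mol, from 10.5 kcal/mol to 12.5 kcal/mol.

I turn to the saddle points. Bond orders are Wiberg bond orders in the IAO basis, at B3LYP-D3(BJ)/def2-SVP. For where each one lies on its path, the transition state is early in both members. I begin with N8-C9, at the carbon that carries the methylene. Then I take C6-C4, at the terminal alkyne carbon. I also want to know how far the two bonds have come and how evenly they change. I set the two members side by side on all of this: the two members are about the same in the C6-C4 distance, the N8-C9 distance, the mean share of their change in bond order that the two forming bonds have made and the synchronicity, all at the transition state.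

That leaves the end of the step, the closed ring in each member. The reaction energy in electronic energy between the separate, relaxed molecules of the two sides at ωB97M-V/def2-TZVP//B3LYP-D3(BJ)/def2-SVP in the gas phase for the 1,3-dioxolan-2-yl member, -61.0 kcal/mol, is higher than that for the pentafluorophenyl member, -62.1 kcal/mol.

I finish with the same pair of barriers on the geometries' own method. The barrier in electronic energy above the separated molecules at B3LYP-D3(BJ)/def2-SVP in the gas phase for the pentafluorophenyl member, 7.6 kcal/mol, is lower than that for the 1,3-dioxolan-2-yl member, 10.0 kcal/mol.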